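I read a drawn step the way I read a scheme before setting anything up: I start with what hangs on which atom. The step is this: `C[C@H:7]1[CH:8]=[C:2](c2ccccc2)[CH2:5][S:6]1(=O)=O>>C/[CH:7]=[CH:8]/[C:2](c1ccccc1)=[CH2:5].O=[S:6]=O`. The reactant is a five-membered ring. Its ring atoms, in order, are S6, C7, C8, C2 and C5. S6 carries two oxygens and is bonded to both C7 and C5. C7 carries a methyl group and one hydrogen, and it is a stereocentre as drawn. C5 is a plain methylene with no substituent. C2 carries a phenyl group, and C8 carries only a hydrogen. The ring double bond joins C8 and C2, so C7 and C5 each sit right next to one end of that double bond.

As drawn, from left to right, this step is a cheletropic loss of sulfur dioxide from a 3-sulfolene to a diene.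

The bookkeeping can be read off the two sides of the arrow. C7-S6 and C5-S6 break. C7-C8 rises to a double bond, C2-C5 rises to a double bond, and C8-C2 drops to a single bond. The methyl group stays on C7 and the phenyl group stays on C2, now on an open chain of four carbons.

From these structures alone, a forecaster tried to work out how the step runs. The forecaster pictured both carbon-sulfur bonds lengthening in one continuous motion through a single saddle point, so it expected a path of one stage. The two bonds were not expected to behave alike. The forecaster reasoned that the methyl group on C7 would make C7-S6 the weaker bond. It expected that methyl group to stabilize any electron deficiency or radical character developing on C7. It reasoned that the phenyl group on C2 would help C5-S6 along (probably a mistake, since breaking that bond leaves the phenyl on the middle carbon of an allyl unit, where it gives little stabilization), yet it judged that bond to be the stronger one. It expected C7-S6 to run ahead of C5-S6. The forecaster also reasoned that the step would be uphill in electronic energy, because two carbon-sulfur bonds would be traded for one extra carbon-carbon pi bond plus conjugation. It concluded that the transition state would therefore be late. It thought the methyl and phenyl groups would lower the barrier somewhat, and it guessed a single figure for that barrier.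

Now to the path itself. What follows is electronic energy at B3LYP-D3(BJ)/def2-SVP in the gas phase wherever nothing else is named, with each barrier counted from the minimum at the reactant end of the path. The bond orders are of Wiberg's kind, in the IAO basis and the charges are IAO charges. The things worth watching are the lengths and bond orders of C7-S6 and C5-S6, so begin with that pair.

1% into the stretch of the path in which the bonds change, the electronic energy at B3LYP-D3(BJ)/def2-SVP in the gas phase stands at 5.9 kcal/mol above the minimum at the reactant end of the path; C7-S6 is 1.90 Å long (bond order 0.68), C5-S6 is 1.85 Å long (0.72).

Next comes the top of the climb. Where does the saddle point lie? The transition state lies at 57% of the stretch of the path in which the bonds change. Now look at the same two carbon-sulfur bonds at that spot.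

57% into the stretch of the path in which the bonds change, the electronic energy at B3LYP-D3(BJ)/def2-SVP in the gas phase stands at 19.7 kcal/mol above the minimum at the reactant end of the path; C7-S6 is 2.45 Å long (bond order 0.27), C5-S6 is 2.14 Å long (0.45).

The point at 57% of that stretch is not the path's end: its energy stands 18.1 kcal/mol above the minimum at the product end of the path. The step as a whole has a reaction energy in electronic energy between the minima at the two ends of the path at B3LYP-D3(BJ)/def2-SVP in the gas phase that comes to 1.6 kcal/mol.

How high is the saddle point? The calculation gives a barrier in electronic energy above the minimum at the reactant end of the path at B3LYP-D3(BJ)/def2-SVP in the gas phase that comes to 19.7 kcal/mol. Beside it stands a barrier in electronic energy above the minimum at the reactant end of the path at ωB97M-V/def2-TZVP//B3LYP-D3(BJ)/def2-SVP in the gas phase that comes to 32.5 kcal/mol. The blind forecast of 33.0 kcal/mol for the barrier in electronic energy above the minimum at the reactant end of the path at B3LYP-D3(BJ)/def2-SVP in the gas phase came out 13.3 kcal/mol too high.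

Turning to the position of the saddle point, the blind forecast that the transition state would be late does not hold: judged by how far the bond changes have come, the transition state is central.

Do the two carbon-sulfur bonds go together or one after the other? At the transition state, C7-S6 is further along than C5-S6. Each bond has its own midpoint on the path. C7-S6 reaches half of its change at 49% of the stretch of the path in which the bonds change, and C5-S6 reaches half of its change at 61% of that stretch. The blind forecast that C7-S6 would change before C5-S6 along the path has the numbers leaning in its favour: they put C7-S6 ahead, though not by enough on every measure for a firm call.

The forecast that the path would run in one stage holds: the path runs in one stage. With the geometries unchanged, a better level, ωB97M-V/def2-TZVP, gives this step a reaction energy of +14.4 kcal/mol.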